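For `[CH2:4]([C@@H:1]([O:5][C:2](=[O:8])C)CO)Nc1c2c(-c3ccccc3)c(-c3ccccc3)nc-2nc[nH]1>>[OH:8][C:2](=[O:5])C.c1(-c2ccccc2)c2c([nH]cnc-2nc1-c1ccccc1)N/[CH:4]=[CH:1]/CO` the forecaster pictured a cyclic transition state, with the acetate removing a hydrogen from the neighbouring carbon.

What is drawn? This is a loss of acetic acid from an acetate. The reactant carries the acetate on C1 through O5, and C4 bears H4. O8-H4 forms, and O5-C1 and C4-H4 break. C2-O8 drops to a single bond, while C2-O5 and C1-C4 each rise to a double bond.

How high should the barrier be? The forecaster judged simple secondary acetates to be the yardstick. It reasoned that a secondary C1 would favour heterolysis more than a primary centre, but that the hydroxymethyl group would withdraw electron density and give a positive carbon little support. The forecaster argued that the amino group on C4 would help modestly, because the forming double bond would be conjugated with the nitrogen. The nitrogen lone pair should be largely committed to the fused ring, so the gain should be limited. The hydroxyl group might also lower the reactant through a weak contact with the ester, and that should offset part of the help. The forecaster concluded that these small effects would roughly cancel, with a slight net lowering.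

What should the transition state look like? The forecaster reasoned that cleavage of O5-C1 would run ahead of the hydrogen transfer. This should leave C1 with considerable cationic character and the acetate with developing negative charge. That charge should then pull H4 across. The forecaster expected O5-C1 to be greatly stretched. H4 should sit near the middle of its transfer. It should be somewhat closer to C4 than a late proton transfer would leave it, since the carbon-oxygen cleavage should run ahead.

Now the energy: what is the barrier?

The neural network potential OrbMol v2 supplied both geometries and energies. The potential was trained to match ωB97M-V/def2-TZVPD. A small network taught on like steps at the potential's target DFT level adjusted the electronic energies and left the geometries unchanged. Values are gas-phase electronic energy, measured from the path's first minimum. In the calculation this step has a 48.3 kcal/mol barrier. The blind guess of 44.0 kcal/mol for the barrier came out 4.3 kcal/mol too low. The step as a whole has an energy of reaction of 8.9 kcal/mol between the minima at either end, with the products still together as one complex. The barrier comes from a single starting conformer.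

Where does the breaking carbon-oxygen bond stand? The optimised reactant has O5-C1 measuring 1.45 Å at the start of the path. The optimised saddle point shows an O5-C1 separation of 2.06 Å. The guess of 2.20 Å for O5-C1 ended up 0.14 Å too long.

Next come the bonds at the transition state as a whole. GFN2-xTB yielded the bond orders, of Wiberg's kind. For the two bonds that break, the saddle point shows an O5-C1 bond order of 0.28 in the transition structure and a C4-H4 bond order of 0.46. The bond that forms to hydrogen appears with an O8-H4 bond order of 0.36. For the carbon and oxygen framework, the same structure holds a C2-O8 bond order of 1.39, a C2-O5 bond order of 1.47 and a C1-C4 bond order of 1.37.

That leaves the hydrogen itself: where does H4 sit between C4 and O8? The product has an O8-H4 distance of 0.97 Å at the product end. The saddle point has O8-H4 at 1.31 Å. On the carbon side, the reactant has C4-H4 at 1.09 Å in the path's first minimum. The saddle point has C4-H4 measuring 1.31 Å. The forecast of 1.32 Å for C4-H4 came out 0.01 Å too long. Zero-point energy is left out of the electronic energies, and a hydrogen moves in this step. A hydrogen bond that is not drawn joins a hydroxyl hydrogen to O5 at the saddle and at the end.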